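What could the forecaster see? Only the drawn structures, the list of bonds that change, and the question. It had no computed number at all. I want the same view, so I read the drawing myself. The reactant is `OC[C@H]1CCOC1`, with labels `C1OC[C@@H:8]([CH2:6][OH:4])[CH2:9]1`. C8 is a ring carbon and carries the hydroxymethyl group, C6 with O4 and H4. C9 is the ring neighbour of C8 and carries H9. On the product side stand `[CH:8]1=[CH:9]COC1`, `[H][H]` and `[CH2:6]=[O:4]`. Now I list the bonds. C9-H9 breaks. O4-H4 breaks. C6-C8 breaks. H4-H9 forms. C8-C9 rises to a double bond, and O4-C6 rises to a double bond. The reacting atoms close a ring of six at the transition state.

Now the forecast. The forecaster reasoned that two bonds to hydrogen and one carbon-carbon bond must be given up. It reasoned that the compensating bonds would be only partly made at the top. The forecaster thought the ring oxygen could do nothing for C8 or C9. It expected some help from the growing carbonyl group, but it expected a barrier that is costly all the same. For the geometry the forecaster expected a late transition state. The carbon-carbon bond should be stretched beyond a normal single bond. The two hydrogens should be close to a finished bond, because the forecaster thought they must be drawn near before the heavy-atom bond could let go.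

The data set of Grambow, Pattanaik and Green gives the saddle point and the energies at B97-D3/def2-mSVP: electronic energies in the gas phase, each side as the set optimised it, the molecules of a side together as one complex. Ours, at B3LYP-D3(BJ)/def2-SVP on the set's geometries, are the bond orders (Wiberg, IAO basis), the IAO charges and any energy named at that level. The set checked that the motion of the imaginary mode fits the bonds that change, and it reports no path followed down from the saddle point.

I take the geometry next. I ask about the new bond between the two hydrogens. The saddle point has H4-H9 measuring 0.84 Å at the transition state, set against H4-H9 measuring 0.75 Å in the products' complex. On that distance: the blind forecast of 0.95 Å for H4-H9 at the transition state came out 0.11 Å too long, which counts as a hit. Next I look at the carbon-carbon bond. The optimised structures show C6-C8 measuring 1.52 Å in the reactant and C6-C8 measuring 2.11 Å at the transition state. The forecast of 2.10 Å for C6-C8 came out 0.01 Å too short, which counts as a hit. The two bonds to hydrogen remain. I find C9-H9 measuring 1.67 Å and O4-H4 measuring 1.49 Å.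

How far has each bond come? In bond orders, H4-H9 stands at 65% of its change in bond order, and C6-C8 stands at 61% of its change in bond order. For the pair of breaking bonds to hydrogen, C9-H9 and O4-H4 are about equally far along at the transition state. The overall figure: on average the four forming and breaking bonds stand at 68% of their change in bond order at the transition state. Where the saddle point sits: the blind forecast that the transition state would be late holds: the saddle point is late.

Now the energies. The calculation gives a 39.7 kcal/mol reaction energy. For the back reaction there is a reverse barrier above the products' complex that comes to 29.6 kcal/mol. The forward climb comes out as a 69.3 kcal/mol barrier above the reactant. For this height, the blind forecast of 68.0 kcal/mol for the barrier came out 1.3 kcal/mol too low, which counts as a hit.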